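`C/[C:4](=[CH:8]/[C:2](C(F)(F)F)=[O:3])[O:9][C:1](=O)c1ccc(Br)cc1`

The bond to be made is O3-C1 and the bond to be broken is O9-C1, as the labelled reaction draws them: `C/[C:4](=[CH:8]/[C:2](C(F)(F)F)=[O:3])[O:9][C:1](=O)c1ccc(Br)cc1>>C[C:4](/[CH:8]=[C:2](/C(F)(F)F)[O:3][C:1](=O)c1ccc(Br)cc1)=[O:9]`. C1 is the carbonyl carbon of the bromobenzoyl group; on the left it is joined to O9, on the right to O3. The chain between the two oxygens changes its bonds in the same step: C4-O9 rises to a double bond, O3-C2 drops to a single bond, C2-C8 rises to a double bond and C8-C4 drops to a single bond. The step drawn here, read from left to right, is a 1,5-shift of an acyl group between the two oxygens of an enol ester of a 1,3-dicarbonyl compound.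

Where do the structures of this path come from? The saddle point and the minima on both sides were optimised at B3LYP-D3(BJ)/def2-SVP in the gas phase, and that is the geometry's own level. The levels M06-2X/6-31G(d) and ωB97X-D/def2-TZVP enter as single points on those geometries. Two questions stand open. How high is the barrier at each level? And how far does each single point stand from the geometry's own level?

The barriers come first. Unless something else is named, an energy here is an electronic energy at B3LYP-D3(BJ)/def2-SVP in the gas phase, and a barrier is counted from the reactant at its lowest located minimum. For the path from the reactant to the saddle point, the calculation finds a barrier in electronic energy above the reactant at its lowest located minimum at B3LYP-D3(BJ)/def2-SVP in the gas phase that comes to 16.0 kcal/mol. The first single point yields a barrier in electronic energy above the reactant at its lowest located minimum at M06-2X/6-31G(d)//B3LYP-D3(BJ)/def2-SVP in the gas phase that comes to 20.2 kcal/mol. The second, on the same structures, yields a barrier in electronic energy above the reactant at its lowest located minimum at ωB97X-D/def2-TZVP//B3LYP-D3(BJ)/def2-SVP in the gas phase that comes to 18.9 kcal/mol.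

What lies between the two sides of the drawn reaction? Here the computed value is a 0.2 kcal/mol reaction energy in electronic energy between the separate, relaxed molecules of the two sides at B3LYP-D3(BJ)/def2-SVP in the gas phase. The first single point brings a -0.2 kcal/mol reaction energy in electronic energy between the separate, relaxed molecules of the two sides at M06-2X/6-31G(d)//B3LYP-D3(BJ)/def2-SVP in the gas phase. The second brings a 0.4 kcal/mol reaction energy in electronic energy between the separate, relaxed molecules of the two sides at ωB97X-D/def2-TZVP//B3LYP-D3(BJ)/def2-SVP in the gas phase.

That leaves the distance between the levels, taken in the same order. For the first single point, set against B3LYP-D3(BJ)/def2-SVP, M06-2X/6-31G(d)//B3LYP-D3(BJ)/def2-SVP raises the barrier, counted from the reactant at its lowest located minimum, by 4.2 kcal/mol, both in electronic energy in the gas phase. For the second, set against B3LYP-D3(BJ)/def2-SVP, ωB97X-D/def2-TZVP//B3LYP-D3(BJ)/def2-SVP raises the barrier, counted from the reactant at its lowest located minimum, by 2.9 kcal/mol, both in electronic energy in the gas phase.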